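Look at the left side of `CO[C@H:8]1[C:9](=O)[CH:4]=[C:5]1c1ccccc1Cl>>CO/[CH:8]=[C:5](\c1ccccc1Cl)[CH:4]=[C:9]=O` and note what sits on the reacting atoms. C8 carries a methoxy group and one hydrogen, C9 is the ketone carbon, C4 carries one hydrogen, and C5 carries the phenyl ring with its chlorine. The reactant is a four-membered ring. Now compare the right side: C9-C8 breaks, C9-C4 rises to a double bond, C5-C8 rises to a double bond, and C4-C5 drops to a single bond.

As drawn, from left to right, this step is an electrocyclic ring opening of a cyclobutenone to a vinylketene.

How high is the barrier? And which number do you quote, when one saddle point can be written in several kinds of energy and counted from more than one zero? We need a convention: energies are given in electronic energy at ωB97M-V/def2-TZVP//B3LYP-D3(BJ)/def2-SVP in the gas phase, unless something else is named, and a barrier is counted from the reactant at its lowest located minimum. On that footing, you begin with a barrier in electronic energy above the reactant at its lowest located minimum at ωB97M-V/def2-TZVP//B3LYP-D3(BJ)/def2-SVP in the gas phase that comes to 25.5 kcal/mol.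

What happens once the vibrations enter? The first stop is a barrier in electronic energy with zero-point energy above the reactant at its lowest located minimum at ωB97M-V/def2-TZVP//B3LYP-D3(BJ)/def2-SVP in the gas phase that comes to 23.6 kcal/mol. Next in line comes a barrier in enthalpy above the reactant at its lowest located minimum at ωB97M-V/def2-TZVP//B3LYP-D3(BJ)/def2-SVP in the gas phase that comes to 23.7 kcal/mol. Then you reach a barrier in free energy (harmonic, 1 atm) above the reactant at its lowest located minimum at ωB97M-V/def2-TZVP//B3LYP-D3(BJ)/def2-SVP in the gas phase that comes to 23.7 kcal/mol. How large is that shift on the geometry's own footing? There, going from electronic energy to free energy (harmonic, 1 atm) at B3LYP-D3(BJ)/def2-SVP in the gas phase lowers the barrier, counted from the reactant at its lowest located minimum, by 1.9 kcal/mol.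

What about the soft vibrations? Treating low modes after Grimme places each vibration's entropy between that of a harmonic oscillator and that of a free rotor, the softer the vibration the closer to the rotor, while zero-point energy and enthalpy stay harmonic. With that treatment you have a barrier in free energy (low modes after Grimme, 1 atm) above the reactant at its lowest located minimum at ωB97M-V/def2-TZVP//B3LYP-D3(BJ)/def2-SVP in the gas phase that comes to 23.6 kcal/mol.

Now move the standard state. The harmonic treatment then gives a barrier in free energy (harmonic, 1 M) above the reactant at its lowest located minimum at ωB97M-V/def2-TZVP//B3LYP-D3(BJ)/def2-SVP in the gas phase that comes to 23.7 kcal/mol. The treatment of low modes gives a barrier in free energy (low modes after Grimme, 1 M) above the reactant at its lowest located minimum at ωB97M-V/def2-TZVP//B3LYP-D3(BJ)/def2-SVP in the gas phase that comes to 23.6 kcal/mol.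

From where does the count start? Only one molecule reacts here, so there are no two partners to separate. Every number so far starts at the reactant at its lowest located minimum. The path also has a minimum at its reactant end, and that is a starting point of its own. Counting from it, you get a barrier in electronic energy above the minimum at the reactant end of the path at ωB97M-V/def2-TZVP//B3LYP-D3(BJ)/def2-SVP in the gas phase that comes to 23.9 kcal/mol.

Where does the step lead? It leads to the open-chain ketene on the right. The step has a reaction energy of -0.3 kcal/mol in electronic energy between the minima at the two ends of the path at ωB97M-V/def2-TZVP//B3LYP-D3(BJ)/def2-SVP in the gas phase. It also has a reaction energy of -2.2 kcal/mol in electronic energy between the minima at the two ends of the path at B3LYP-D3(BJ)/def2-SVP in the gas phase.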